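What does a cyano group on one terminus of an azomethine ylide do to its cycloaddition with propyne? In the hydrogen member the ylide `C=[N+]([CH2-])C` meets the alkyne `C#CC`, and the labelled reaction is `C[N+:3](=[CH2:6])[CH2-:2].C[C:4]#[CH:5]>>C[N:3]1[CH2:6][CH:5]=[C:4](C)[CH2:2]1`. Two bonds form, C6-C5 and C2-C4, and the product `C[C:4]1=[CH:5][CH2:6][N:3](C)[CH2:2]1` contains a ring of five atoms. In the cyano member the ylide is `[CH2-:2]/[N+:3](C)=[CH:6]\C#N` and the product is `C[C:4]1=[CH:5][C@H:6](C#N)[N:3](C)[CH2:2]1`; the alkyne is unchanged. The cyano group replaces a hydrogen on C6, an atom that itself takes up a new bond. C2, the other terminus of the ylide, keeps its two hydrogens in both members. Three questions are open. How high is each barrier? How does each forming bond look at the saddle point? Where does each step end?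

As a convention, what follows is electronic energy at ωB97M-V/def2-TZVP on geometries from B3LYP-D3(BJ)/def2-SVP in the gas phase wherever nothing else is named, with each barrier counted from the separated molecules. In the calculation, from the hydrogen member to the cyano member the barrier in electronic energy above the separated molecules at ωB97M-V/def2-TZVP//B3LYP-D3(BJ)/def2-SVP in the gas phase goes up by 4.1 kcal/mol, from 1.6 kcal/mol to 5.7 kcal/mol.

The reacting atoms form a ring of five atoms at the transition state. On the position of that point along the path, by bond order is meant the Wiberg bond order in the IAO basis, at B3LYP-D3(BJ)/def2-SVP, and the transition state is early in both members. The substituted atom is C6, and the bond to ask about at the outset is C6-C5. The computed structures give a joint answer for it: the two members are about the same in the C6-C5 distance and the mean share of their change in bond order that the two forming bonds have made, all at the transition state. The remaining forming bond is C2-C4, at the unsubstituted terminus. Here C2-C4 at the transition state of the cyano member, 2.33 Å, is shorter than that bond at the transition state of the hydrogen member, 2.52 Å.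

Within each member the two forming bonds can be set against one another. For the parent ylide, C6-C5 at the transition state of the hydrogen member, 2.51 Å, and C2-C4, 2.52 Å, are about the same, and C6-C5 and C2-C4 are about equally far along at the transition state of the hydrogen member. With the cyano group in place, C6-C5 at the transition state of the cyano member, 2.49 Å, is longer than C2-C4, 2.33 Å, while C2-C4 and C6-C5 are about equally far along at the transition state of the cyano member. How evenly do all the bonds of the ring change? By the optimised saddle points, the synchronicity at the transition state of the hydrogen member, 0.98, is larger than that at the transition state of the cyano member, 0.91.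

The end of the step is the pyrroline ring. For the two products, the reaction energy in electronic energy between the separate, relaxed molecules of the two sides at ωB97M-V/def2-TZVP//B3LYP-D3(BJ)/def2-SVP in the gas phase for the cyano member, -75.9 kcal/mol, is higher than that for the hydrogen member, -86.0 kcal/mol.

Which C2-C4 distance at the transition state goes with which barrier? In this pair the lower barrier in electronic energy above the separated molecules at ωB97M-V/def2-TZVP//B3LYP-D3(BJ)/def2-SVP in the gas phase goes with the longer C2-C4 distance at the transition state.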